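In `C=[C:7]([C:8](N)=O)/[C:9](N)=[N:5]/C>>C=[C:7]=[C:9](N)[N:5](C)[C:8](N)=O` the bond to make is C8-N5 and the bond to break is C8-C7. Its class: steps of two public data sets, computed anew, in which bonds between the same elements form, break and change their order in the same pattern.

The reactant, `C=[C:7]([C:8](N)=O)/[C:9](N)=[N:5]/C`, is an open chain with no ring as drawn and no formal charges. Its centre is C7, a carbon with three neighbours: a methylene end joined by a double bond, the carbonyl carbon C8, and the carbon C9. C8 carries a doubly bonded oxygen and an amino group, so C8 belongs to a primary amide. C9 carries an amino group of its own and a double bond to N5, and N5 carries a methyl group, so C9 and N5 form the core of an amidine. C7 thus stands between two carbons that each bear nitrogen.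

The amide unit, C8 with its oxygen and amino group, changes its place: it leaves C7 and ends on N5, keeping both of its substituents. C8-C7 breaks and C8-N5 forms in the same step. C9-C7 rises to a double bond, and C9-N5 drops to a single bond. At the saddle point the reacting atoms C7, C8, C9 and N5 form a ring of four atoms.

The product, `C=[C:7]=[C:9](N)[N:5](C)[C:8](N)=O`, is new in two places: it holds an allene, with C7 as the central carbon between the methylene end and C9, and a urea, with C8 now joined to two nitrogens. N5 now bears three single bonds, to C9, C8 and the methyl carbon.

On geometries from B3LYP-D3(BJ)/def2-SVP throughout: electronic energies in the gas phase, with barriers from the minimum at the reactant end of the path. -0.6 kcal/mol: by so much this step's barrier moves from M06-2X/def2-TZVP, 59.6 kcal/mol, to ωB97M-V/def2-TZVP, 59.0 kcal/mol. Among the 282 steps of its class computed alike the median move is -0.1 kcal/mol; between -0.8 kcal/mol and +1.0 kcal/mol lie eight of ten: this step lies inside that span. The class's median move, -0.1 kcal/mol, is small: what counts on a next step of this class computed alike is the allowance: the barrier at M06-2X/def2-TZVP with the median added came within 1.1 kcal/mol of the barrier at ωB97M-V/def2-TZVP in eight of ten or more of these steps. For this step the sum is 59.5 kcal/mol and the barrier at ωB97M-V/def2-TZVP 59.0 kcal/mol: 0.5 kcal/mol apart, within the allowance; with nothing added the two barriers lie 0.6 kcal/mol apart; this step is itself among the 282 steps counted.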